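Let us begin with what the forecaster could see and what it could not. It had the structures, the bonds that change, the level and the medium, and it had no number from the calculation. We put the same reaction on the board: `C=[C:9](C)[CH:3](C)[C:6](=O)[NH:4]N>>C[CH:3]=[C:6]=O.C=[C:9](C)[NH:4]N`. On the left, C6 is the carbonyl carbon of a hydrazide, bonded to N4 and to C3. C3 carries a methyl group and is bonded to C9, and C9 carries a methyl group and a methylene end. On the right, N4 sits on C9, and C3 and C6 are the two cumulated carbons of a ketene. So N4-C9 forms, C3-C9 breaks, N4-C6 breaks and C3-C6 rises to a double bond. The reacting atoms C3, C6, N4 and C9 form a ring of four atoms.

From those structures the forecaster reasoned that a ring of four atoms would be a poor arrangement. It pictured the lone pair of N4 reaching C9 while the C3-C9 sigma bond would still be largely intact. It reasoned that the stabilisation of the amide would be lost on the way. The forecaster concluded that the barrier should lie above that of a normal pericyclic rearrangement.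

The forecaster judged that a ketene would be a high-energy product and that the enehydrazine would gain little from conjugation. It concluded that the step should cost energy and that the transition state should lie late, closer to the ketene and the enehydrazine than to the hydrazide. The forecaster expected C3-C9 to be stretched past a normal single bond at the transition state. It expected N4-C6 to be lengthened less, since the nitrogen would have to stay partly attached to C6 while reaching C9. It guessed a number for the barrier and for each of these two lengths.

Now we turn to the calculation, and we need its convention for energies: energies are given in electronic energy at ωB97M-V/def2-TZVP//B3LYP-D3(BJ)/def2-SVP in the gas phase, unless something else is named, and a barrier is counted from the minimum at the reactant end of the path. The balance of the step is a reaction energy in electronic energy between the minima at the two ends of the path at ωB97M-V/def2-TZVP//B3LYP-D3(BJ)/def2-SVP in the gas phase that comes to 39.7 kcal/mol. For the climb itself the calculation gives a barrier of 88.8 kcal/mol in electronic energy above the minimum at the reactant end of the path at ωB97M-V/def2-TZVP//B3LYP-D3(BJ)/def2-SVP in the gas phase. The blind forecast of 58.0 kcal/mol for the barrier in electronic energy above the minimum at the reactant end of the path at ωB97M-V/def2-TZVP//B3LYP-D3(BJ)/def2-SVP in the gas phase lies 30.8 kcal/mol under the calculated value.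

We go through the ring one bond at a time. Now the carbon-carbon bond that breaks. The optimised structures have C3-C9 measuring 1.52 Å at the reactant end of the path and C3-C9 measuring 1.84 Å at the transition state. The forecast of 2.15 Å for C3-C9 is 0.31 Å longer than the calculated value.

The amide bond to nitrogen comes next. Along the path we find N4-C6 measuring 1.36 Å at the reactant end of the path and N4-C6 measuring 1.54 Å at the transition state. The forecast of 1.95 Å for N4-C6 is 0.41 Å longer than the calculated value.

For the new bond the path has N4-C9 measuring 1.66 Å and N4-C9 measuring 1.40 Å at the product end of the path.

The look of the transition state is the remaining question, and for it we use bond orders and charges: charges are IAO charges and bond orders are Wiberg bond orders in the IAO basis, at B3LYP-D3(BJ)/def2-SVP. The nitrogen that moves between carbons has a charge of -0.24 e on N4 at the reactant end of the path and a charge of -0.10 e on N4 at the transition state. The carbon it leaves has a charge of 0.41 e on C6 at the reactant end of the path and a charge of 0.43 e on C6 at the transition state. Around the ring the calculation shows a bond order of 0.67 for N4-C9, a bond order of 0.60 for C3-C9 and a bond order of 0.79 for N4-C6. Between the two carbons of the ketene to come stands a bond order of 1.10 for C3-C6.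

How far along is each bond? N4-C9 has covered 61% of the way to its product bond order. C3-C9 has covered 40% of the way to its product bond order, and N4-C6 has covered 35% of the way to its product bond order. The three forming and breaking bonds have made 45% of their change in bond order on average. The blind forecast that the transition state would be late does not hold: this is a central transition state.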